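Notes to self on one saddle point, redone at several levels. The reaction as drawn: `CCC[C:4]#[N+:9][S-:5].C[C:8]#[C:3]C(F)(F)F>>CCC[c:4]1[n:9][s:5][c:8](C)[c:3]1C(F)(F)F`.

On the left, C4 carries the propyl chain and is triple-bonded to N9. N9 carries the formal positive charge and is joined to S5, the terminal atom with the formal negative charge. In the other molecule, C8 carries a methyl group, C3 carries the trifluoromethyl group, and the triple bond joins C8 and C3. The product on the right is a five-membered ring with propyl, methyl and trifluoromethyl groups as its substituents.

Reading the labels across, two bonds form: C4-C3 and S5-C8. The propyl-bearing C4 ends up next to the C3 that carries the trifluoromethyl group, and the methyl-bearing C8 ends up next to S5. Every heavy atom of the two molecules is still there on the right.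

As drawn, from left to right, this step is a 1,3-dipolar cycloaddition of a nitrile sulfide to an alkyne.

Three things are open. How high is the barrier to this step? How much energy separates the two sides? And how far does each number differ from level to level, with the structures held as they are?

The saddle point and the minima on both sides were optimised at B3LYP-D3(BJ)/def2-SVP, and every other level here is a single point on those structures. The level is B3LYP-D3(BJ)/def2-SVP in the gas phase and the energies are given in electronic energy, unless something else is named; a barrier is counted from the separated molecules. The step has a 3.2 kcal/mol barrier in electronic energy above the separated molecules at B3LYP-D3(BJ)/def2-SVP in the gas phase. For the whole step the calculation has a -82.6 kcal/mol reaction energy in electronic energy between the separate, relaxed molecules of the two sides at B3LYP-D3(BJ)/def2-SVP in the gas phase.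

Now the single points, one at a time, each held against the level of the geometry. The first one gives an 11.0 kcal/mol barrier in electronic energy above the separated molecules at B3LYP/6-31G(d)//B3LYP-D3(BJ)/def2-SVP in the gas phase. Its counterpart for the whole step is a -73.8 kcal/mol reaction energy in electronic energy between the separate, relaxed molecules of the two sides at B3LYP/6-31G(d)//B3LYP-D3(BJ)/def2-SVP in the gas phase. Set against B3LYP-D3(BJ)/def2-SVP, B3LYP/6-31G(d)//B3LYP-D3(BJ)/def2-SVP raises the barrier, counted from the separated molecules, by 7.9 kcal/mol, both in electronic energy in the gas phase.

Keeping the same basis set and changing the method, the second single point comes out with a 7.3 kcal/mol barrier in electronic energy above the separated molecules at M06-2X/6-31G(d)//B3LYP-D3(BJ)/def2-SVP in the gas phase. The whole step stands at a -84.5 kcal/mol reaction energy in electronic energy between the separate, relaxed molecules of the two sides at M06-2X/6-31G(d)//B3LYP-D3(BJ)/def2-SVP in the gas phase. Set against B3LYP-D3(BJ)/def2-SVP, M06-2X/6-31G(d)//B3LYP-D3(BJ)/def2-SVP raises the barrier, counted from the separated molecules, by 4.2 kcal/mol, both in electronic energy in the gas phase.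

Back on the basis set of the geometry, the third single point has a 3.2 kcal/mol barrier in electronic energy above the separated molecules at PBE0-D3(BJ)/def2-SVP//B3LYP-D3(BJ)/def2-SVP in the gas phase. For the step as a whole it has a -92.2 kcal/mol reaction energy in electronic energy between the separate, relaxed molecules of the two sides at PBE0-D3(BJ)/def2-SVP//B3LYP-D3(BJ)/def2-SVP in the gas phase. Set against B3LYP-D3(BJ)/def2-SVP, PBE0-D3(BJ)/def2-SVP//B3LYP-D3(BJ)/def2-SVP moves the barrier, counted from the separated molecules, by 0.0 kcal/mol, which counts as about the same, both in electronic energy in the gas phase.

One single point remains, and it brings a basis set of its own. It gives a 9.4 kcal/mol barrier in electronic energy above the separated molecules at ωB97X-D/6-311+G(d,p)//B3LYP-D3(BJ)/def2-SVP in the gas phase. The two sides stand apart by a -83.2 kcal/mol reaction energy in electronic energy between the separate, relaxed molecules of the two sides at ωB97X-D/6-311+G(d,p)//B3LYP-D3(BJ)/def2-SVP in the gas phase. Set against B3LYP-D3(BJ)/def2-SVP, ωB97X-D/6-311+G(d,p)//B3LYP-D3(BJ)/def2-SVP raises the barrier, counted from the separated molecules, by 6.3 kcal/mol, both in electronic energy in the gas phase.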